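`FC(F)(F)c1ccc([N:4]=[N+:1]=[N-:5])cc1.C=CC[CH:8]=[CH2:7]>>C=CC[C@H:8]1[N:5]=[N:1][N:4](c2ccc(C(F)(F)F)cc2)[CH2:7]1`

`FC(F)(F)c1ccc([N:4]=[N+:1]=[N-:5])cc1.N#CC[CH:8]=[CH2:7]>>N#CC[C@H:8]1[N:5]=[N:1][N:4](c2ccc(C(F)(F)F)cc2)[CH2:7]1`

The pair shown is made of two reactions of a single class: from left to right as drawn, a 1,3-dipolar cycloaddition of an azide to an alkene each time.

Both the allyl member and the cyanomethyl member start from the same azide: its chain of three nitrogens, N4, N1 and N5, is joined through N4 to a benzene ring with a trifluoromethyl group para to that nitrogen. The partner on the left-hand side is in each case an alkene with the carbon-carbon double bond C7-C8, in which C7 is a methylene end and C8 carries one hydrogen and the varied group. In the allyl member this partner is a diene, with a second terminal double bond one methylene away from C8. In the cyanomethyl member it is a nitrile, with a cyano group on that methylene.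

The right-hand side of each reaction is a single molecule with a five-membered ring of N4, N1, N5, C8 and C7. Two bonds are new: N4-C7 and N5-C8. C7-C8 drops to a single bond, and so does N4-N1. The ring's one double bond is N5-N1, and the formal charges of the azide are absent.

The one group changed is the substituent on C8: the allyl group in the allyl member, the cyanomethyl group in the cyanomethyl member. On the left-hand side it sits on an alkene carbon, on the right-hand side on a ring carbon bonded to N5 and C7, so on both sides it stands directly on an atom whose bonds change. Each group is bound to C8 through a methylene carbon, and its vinyl or cyano end lies one atom further off.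

A difference of 1.0 kcal/mol or less is too close to call; above that, the lower reaction energy is the more negative or less positive one; the four reaction energies are electronic energies, computed for the gas phase; for both members the reaction energy is taken between the separate, relaxed molecules of the two sides, right-hand side less left-hand side; reactants and products keep the structures optimised at B3LYP-D3(BJ)/def2-SVP, at whichever level their energy is computed.

For the reaction energy at B3LYP-D3(BJ)/def2-SVP the calculation returns -32.0 kcal/mol for the allyl member and -29.4 kcal/mol for the cyanomethyl member, so that the allyl member lies 2.6 kcal/mol lower.

Taken at B3LYP-D3(BJ)/def2-TZVP, the reaction energy is -25.1 kcal/mol in the allyl member's case and -23.2 kcal/mol in the cyanomethyl member's; the difference comes to 1.9 kcal/mol, and the lower value belongs to the allyl member.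

The cyanomethyl member's reaction energy less the allyl member's equals the energy of an exchange on paper, in which the cyanomethyl member's reaction runs forwards and the allyl member's backwards.

Putting B3LYP-D3(BJ)/def2-TZVP in place of B3LYP-D3(BJ)/def2-SVP shifts the allyl member's reaction energy by +6.9 kcal/mol and the cyanomethyl member's by +6.2 kcal/mol; the difference between the two changes by 0.7 kcal/mol, from +2.6 kcal/mol to +1.9 kcal/mol.

For 490 pairs from 505 reactions of the class, a pair's difference changes by a median of 0.4 kcal/mol, against 6.8 kcal/mol for a reaction energy alone, both as sizes; in eight pairs out of ten the change is 0.9 kcal/mol or less; for the 350 pairs that can be ranked at B3LYP-D3(BJ)/def2-SVP, the ranking at B3LYP-D3(BJ)/def2-TZVP is the same in 299, reversed in 1 and too close to call in 50; this pair was itself counted.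

In the case of one more pair from this class, carry the difference at B3LYP-D3(BJ)/def2-SVP over unchanged; eight times out of ten the difference at B3LYP-D3(BJ)/def2-TZVP lies within 0.9 kcal/mol of that; in 299 of the 350 ranked pairs the lower member stays the same; the 0.4 kcal/mol of a difference compares with 6.8 kcal/mol for a reaction energy on its own: at least double; what is measured is the change of level, not the error of either level.

For this pair the rule is off by 0.7 kcal/mol, a miss within the 0.9 kcal/mol that covers eight pairs in ten; and the allyl member keeps the lower reaction energy from B3LYP-D3(BJ)/def2-SVP to B3LYP-D3(BJ)/def2-TZVP.

How often such an estimate holds was counted on some computed cases of the class; for further cases it may hold less often.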